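`CC[C@@:6]1(c2ccc([N+](=O)[O-])cc2)[CH2:7][C:3](=O)[O:5]1`

Two carbon groups sit on C6 in the reaction as drawn, `CC[C@@:6]1(c2ccc([N+](=O)[O-])cc2)[CH2:7][C:3](=O)[O:5]1>>CC[C:6](c1ccc([N+](=O)[O-])cc1)=[CH2:7].O=[C:3]=[O:5]`: an ethyl group and a para-nitrophenyl group. The step drawn here, read from left to right, is a loss of carbon dioxide from a beta-lactone ([2+2] cycloreversion to an alkene). The reactant `CC[C@@:6]1(c2ccc([N+](=O)[O-])cc2)[CH2:7][C:3](=O)[O:5]1` is built around a four-membered ring of C6, C7, C3 and O5. C6 is a quaternary carbon: beyond the ethyl and aryl groups it carries the ring oxygen O5 and the ring methylene C7, which makes four different substituents, and the drawing fixes its configuration. C7 bears two hydrogens and no other substituent. C3 is the carbonyl carbon of the lactone: it bears an exocyclic oxygen by a double bond and is joined to O5 by a single bond. O5 links this carbonyl carbon to the substituted carbon C6. The nitro group stands at the para position of the aryl ring, and the bonds of the nitro group, the aryl ring and the ethyl group stay as drawn. Two bonds break: C7-C3 and C6-O5. The ring opens at these two bonds, which leaves two molecules. C7-C6 rises to a double bond, and O5-C3 rises to a double bond. The products are `[CH2:7]=[C:6](CC)c1ccc([N+](=O)[O-])cc1`, in which the new double bond joins C6, still bearing the ethyl and aryl groups, to the terminal methylene C7, and `O=[C:3]=[O:5]`, in which C3 is doubly bonded to both oxygens. The configuration drawn at C6 is gone from the alkene. Gas phase, electronic energies, barriers from the reactant at its lowest located minimum; the geometries come from B3LYP-D3(BJ)/def2-SVP. At B3LYP/def2-SVP this step's barrier is 35.1 kcal/mol, at B3LYP-D3(BJ)/def2-SVP 34.3 kcal/mol: a move by -0.8 kcal/mol. Of its class 167 steps are computed alike: for them that move has a median of -0.8 kcal/mol, and eight of ten lie between -1.3 kcal/mol and -0.5 kcal/mol: this step lies inside that span. In eight of ten or more of these steps the class's median, added to the barrier at B3LYP/def2-SVP, gave the barrier at B3LYP-D3(BJ)/def2-SVP to within 0.5 kcal/mol: on a next step of the class computed alike allow for that much. On this step itself 35.1 kcal/mol with the median added gives 34.3 kcal/mol, 0.0 kcal/mol from the 34.3 kcal/mol at B3LYP-D3(BJ)/def2-SVP: within that allowance; taken as it is, the barrier at B3LYP/def2-SVP misses that at B3LYP-D3(BJ)/def2-SVP by 0.8 kcal/mol; this step is itself among the 167 steps counted.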